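Two new bonds have to be made in `CC[N+:7](=[CH2:9])[O-:1].C[C:4](C)=[N:2]CC#N>>CC[N:7]1[CH2:9][C:4](C)(C)[N:2](CC#N)[O:1]1`: C9-C4 and O1-N2. Nothing has to break outright: C9-N7 drops to a single bond, and C4-N2 drops to a single bond. The new ring runs O1, N7, C9, C4, N2 and back to O1. As drawn, from left to right, this step is a 1,3-dipolar cycloaddition of a nitrone to an imine. This way round is one of two ways in which these two partners could add; calculation alone does not settle which way such partners take in an experiment.

Partner A is `[CH2:9]=[N+:7]([O-:1])CC`, which bears O1, N7 and C9, and partner B is `C[C:4](C)=[N:2]CC#N`, which bears N2 and C4. N7 carries an ethyl group, and C9 is a methylene end with only hydrogens on it. C4 carries two methyl groups, and N2 carries the cyanomethyl group. To follow the bonds along the path, one convention is needed: the bond orders are of Wiberg's kind, in the IAO basis and the charges are IAO charges, at B3LYP-D3(BJ)/def2-SVP. Five questions are open. How long are the new bonds at the transition state? Does one of them run ahead of the other? Does the path stop at an intermediate on the way? Which partner hands charge to the other? And what does it cost to bend both molecules into shape?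

The exo transition state has C9-C4 at 1.86 Å and O1-N2 at 2.18 Å at the transition state. For comparison, the ring has C9-C4 measuring 1.57 Å at the product end of the path and O1-N2 measuring 1.47 Å. Which of the new bonds has come further? C9-C4 has covered 62% of the way to its product bond order at the transition state, and O1-N2 has covered 37% of the way to its product bond order. Along the path O1-N2 lags behind C9-C4. As for the course of the path, along the path the bonds change in one stage, and the transition state is central.

Now the direction of charge flow between the two molecules. Partner A has given up 0.14 e of charge at the transition state, and partner B has taken up 0.14 e of charge at the transition state. The oxygen end of the dipole shows O1 with a charge of -0.52 e at the reactant end of the path and O1 with a charge of -0.36 e at the transition state.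

Next comes the height of the climb. Energies are given in electronic energy at ωB97M-V/def2-TZVP//B3LYP-D3(BJ)/def2-SVP in the gas phase and a barrier is counted from the separated molecules, unless something else is named. The calculation arrives at a barrier that comes to 23.5 kcal/mol in electronic energy above the separated molecules at ωB97M-V/def2-TZVP//B3LYP-D3(BJ)/def2-SVP in the gas phase. Where does the cost of bending come in? The 19.2 kcal/mol of electronic energy to distort partner A, the 21.0 kcal/mol of electronic energy to distort partner B and the electronic interaction energy of -24.3 kcal/mol between them add up to the barrier of 15.9 kcal/mol in electronic energy above the separated molecules at B3LYP-D3(BJ)/def2-SVP in the gas phase. Of the two partners, the electronic distortion energy of partner B at B3LYP-D3(BJ)/def2-SVP in the gas phase, 21.0 kcal/mol, is larger than that of partner A, 19.2 kcal/mol. Where does the step end? The calculation places it at a reaction energy that comes to 1.3 kcal/mol in electronic energy between the separate, relaxed molecules of the two sides at ωB97M-V/def2-TZVP//B3LYP-D3(BJ)/def2-SVP in the gas phase.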